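What has to happen to the bonds in `Fc1ccccc1[C:8]#[N+:2][S-:4].c1csc([C:5]#[CH:3])c1>>Fc1ccccc1-[c:8]1[n:2][s:4][c:5](-c2cccs2)[cH:3]1`, and how far does the barrier of this step depend on the calculation behind it?

The two bonds to be made are C8-C3 and S4-C5, and no bond is broken outright; C8-N2 and C3-C5 stay in place while each gives up its triple bond. The step drawn here, read from left to right, is a 1,3-dipolar cycloaddition of a nitrile sulfide to an alkyne.

Take the nitrile sulfide. It is a chain of three atoms, C8, N2 and S4. C8 is joined to N2 by a triple bond, and N2 is joined to S4 by a single bond. As drawn, N2 carries a formal positive charge and S4 a formal negative charge. C8 has one other substituent, a benzene ring with a fluorine atom on the ring carbon next to the one bonded to C8. S4 has no substituent beyond N2.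

Now take the alkyne, which brings the triple bond between C3 and C5. C3 is the terminal carbon and bears a hydrogen atom. C5 bears a thiophene ring, attached through the ring carbon next to that ring's own sulfur atom.

The two ends of the chain are the atoms that meet the alkyne. Look at the pairing: the terminal carbon C3 bonds to C8, and C5, the carbon with the thiophene ring, bonds to S4.

What is new in the product is a five-membered isothiazole ring of C8, N2, S4, C5 and C3, and the formal charges are gone. C8 now bears the fluorinated benzene ring, C5 the thiophene ring and C3 its hydrogen atom.

Geometries from B3LYP-D3(BJ)/def2-SVP; on them electronic energies in the gas phase, barriers from the separated molecules. This step's barrier is 7.1 kcal/mol at B3LYP-D3(BJ)/def2-SVP and 9.4 kcal/mol at B3LYP-D3(BJ)/def2-TZVP: it moves by +2.3 kcal/mol. Its class, 298 steps computed alike, has a median of +2.4 kcal/mol for that change, with eight of ten from +1.8 kcal/mol to +3.4 kcal/mol: this step lies inside that span. The barrier at B3LYP-D3(BJ)/def2-SVP with the class's median added came within 1.0 kcal/mol of the barrier at B3LYP-D3(BJ)/def2-TZVP in eight of ten or more of these steps: allow for as much on a next step of the class. For this step the sum is 9.5 kcal/mol and the barrier at B3LYP-D3(BJ)/def2-TZVP 9.4 kcal/mol: 0.1 kcal/mol apart, within the allowance.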